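`C[Si](C)(C)c1ccc(-[c:8]2[n:9][s:3][c:2](=O)[o:7]2)s1`

Two bonds have to break here, C8-O7 and S3-C2: keep your eye on them as you read the reaction, `C[Si](C)(C)c1ccc(-[c:8]2[n:9][s:3][c:2](=O)[o:7]2)s1>>C[Si](C)(C)c1ccc([C:8]#[N+:9][S-:3])s1.O=[C:2]=[O:7]`. As drawn, from left to right, this step is a loss of carbon dioxide from a 1,3,4-oxathiazol-2-one to a nitrile sulfide.

Where do those two bonds sit? The reactant holds two five-membered rings, joined by a single bond. One is a thiophene ring, with a sulfur of its own; the other is the ring that comes apart. Walk round that second ring and you meet C8, N9, S3, C2 and O7, and then you are back at C8. Now cut C8-O7 and S3-C2. The ring falls into two pieces: C2 with O7 in one, and C8 with N9 and S3 in the other.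

Does any new bond form? As drawn, none does: no pair of atoms that stands apart in the reactant ends up bonded in the products. What changes is the bonds that remain. C2-O7 rises to a double bond. C2 already carries a carbonyl oxygen outside the ring, and with O7 it departs as carbon dioxide. In the other product, C8-N9 is drawn as a triple bond. C8 is now bonded to N9 and to the thiophene ring alone. N9 carries a formal plus charge, and S3, bonded to N9 alone, carries a formal minus charge.

What does this step bear at its reacting atoms? Take them in turn. N9, S3 and O7 carry no group outside the ring. C2 carries the carbonyl oxygen. C8 carries the thiophene ring, joined through a ring carbon next to the thiophene sulfur. The other carbon next to that sulfur bears a trimethylsilyl group, a silicon with three methyl groups on it. So what sits on C8 is a substituted thiophene, and the trimethylsilyl group stands on that ring, away from the reacting atoms themselves.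

How far have the two breaking bonds come at the saddle point, and where does this step stand among its like?

How far a bond has come means the share that it has made of its change in Wiberg bond order between the path's two ends; energies are electronic, at B3LYP-D3(BJ)/def2-SVP, in the gas phase, counted from the minimum at the reactant end of the path. 33.3 kcal/mol is the barrier, +7.5 kcal/mol the reaction energy. At the saddle point C8-O7 measures 2.04 Å (bond order 0.27) and S3-C2 measures 2.19 Å (bond order 0.53). The 144 steps of its class, computed alike, have a median of 62% for how far the two breaking bonds have come at the saddle point, and eight of ten lie between 61% and 62%; here it is 61% on the mean: this step lies at the lower edge of that span, within a point of its end. Cut in two at their median reaction energy, +8.4 kcal/mol, these steps stand so: the less uphill half has its saddle points at a median of 62%, the other half at 62%: within a point of each other: in this class the two halves do not part; this step is of the less uphill half. Beside two other classes computed alike, from the most downhill on, each with its median reaction energy and the median of how far the bonds have come at its saddle points: a 1,3-dipolar cycloaddition of a nitrile ylide to an alkyne, 47 steps: -91.4 kcal/mol, 16%; a [3,3]-sigmatropic rearrangement of an allylic imidate to an amide (the Overman type), 90 steps: -19.1 kcal/mol, 45%; this step's class, 144 steps: +8.4 kcal/mol, 62%. In 100 of every 100 steps of this step's class the bond that stands in C8-O7's place is further along at the saddle point than the one in S3-C2's, in 0 the other way round; in 0 the two are level or no call can be made; in this step C8-O7 is the further along. In this step's class the bonds have come within one point of the class's median in eight of ten or more of the steps: so much to allow for on a next step of the class. With the geometries unchanged, a better level, ωB97M-V/def2-TZVP, gives this step a barrier of 41.4 kcal/mol and a reaction energy of +17.4 kcal/mol. At ωB97M-V/def2-TZVP the median reaction energy for this step's class would be about +17 kcal/mol in place of +8.4 kcal/mol.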